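Both paths discussed in this case begin at the same allyl aryl ether, `N#C[c:6]1cc[c:1]([O:9][CH2:13][CH:7]=[CH2:4])[cH:5][cH:2]1`, and both end at the same cyclohexadienone, `N#C[C:6]1=[CH:2][C@@H:5]([CH2:4][CH:7]=[CH2:13])[C:1](=[O:9])C=C1`. The bonds that change as drawn are also shared. In the reactant O9 links the ring carbon C1 to the methylene carbon C13, and C13 is joined through C7 to the terminal alkene carbon C4. C5 is the ring carbon next to C1, and it bears a hydrogen. The cyano group stands on C6, across the ring from the ether oxygen. In the product the allyl fragment is attached to C5 through C4, and O9 is a carbonyl oxygen on C1. The whole change is written as `N#C[c:6]1cc[c:1]([O:9][CH2:13][CH:7]=[CH2:4])[cH:5][cH:2]1>>N#C[C:6]1=[CH:2][C@@H:5]([CH2:4][CH:7]=[CH2:13])[C:1](=[O:9])C=C1`.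

Reading the two drawings against each other, C5-C4 forms and O9-C13 breaks. C1-O9 rises to a double bond, and so does C13-C7. C7-C4 drops to a single bond. C5 becomes a tetrahedral centre in the product, and the ring that was a benzene ring in the reactant is drawn with alternating double and single bonds around a ketone.

Six atoms carry this reorganisation: C1, O9, C13, C7, C4 and C5. At the transition state they form a ring of six, and a bond that changes lies outside that ring. The fork is therefore a matter of shape and of nothing in the list of bonds. One path goes by the name boat, the other by the name chair, after the form of that ring at the saddle point.

Several questions are open at this stage. How high is the barrier on each path from the common reactant? How large is the gap between them? Which of the two bonds, the breaking one or the forming one, has come further at each saddle point? Do the two saddle points differ in the way charge is spread over the reacting atoms?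

A word on conventions comes before the energies: barriers are counted from the reactant at its lowest located minimum; unless something else is named they are given in electronic energy, in the gas phase, at ωB97M-V/def2-TZVP//B3LYP-D3(BJ)/def2-SVP. For the two barriers, the calculation finds that going from the boat path to the chair path lowers the barrier in electronic energy above the reactant at its lowest located minimum at ωB97M-V/def2-TZVP//B3LYP-D3(BJ)/def2-SVP in the gas phase by 4.4 kcal/mol, from 45.2 kcal/mol to 40.8 kcal/mol. On that basis, the chair path is favoured over the boat path, of the paths computed.

The product side is the same molecule on both paths, and the energy of reaction is the next quantity to set side by side. In the computed energies, the reaction energy in electronic energy between the separate, relaxed molecules of the two sides at ωB97M-V/def2-TZVP//B3LYP-D3(BJ)/def2-SVP in the gas phase on the boat path, 11.4 kcal/mol, and that on the chair path, 11.4 kcal/mol, are about the same.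

What then sets the two transition states apart? To speak of how far a bond has changed, a definition is needed: by bond order is meant the Wiberg bond order in the IAO basis, by charge the IAO charge, at B3LYP-D3(BJ)/def2-SVP. Regarding the place of the saddle point along the way from reactant to product, the transition state is central in both paths. The relation between the two bonds drawn as changing can be asked for each shape in turn. For the boat, O9-C13 is further along than C5-C4 at the boat transition state. For the other shape, at the chair transition state, O9-C13 is further along than C5-C4. A survey of the reacting atoms and bonds gives this result: the two paths are about the same in the share of its change in bond order that C5-C4 has made, the share of its change in bond order that O9-C13 has made, the charge on C5, the charge on O9, the charge on C13 and the charge on C4, all at the transition state.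

One more check concerns the method used for the geometries themselves. With the energies taken there, the barrier in electronic energy above the reactant at its lowest located minimum at B3LYP-D3(BJ)/def2-SVP in the gas phase on the chair path, 34.9 kcal/mol, is lower than that on the boat path, 38.2 kcal/mol.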